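You asked what this step does, looking at the drawing, and the drawing is where we begin: `[Cu:5]<-1(<-[P:4](C)(C)c2ccccc2)(<-[CH:1](Cc2ccc(OC(=O)[C@H]3NCCC3)c(OC)c2)=[CH2:2]1)[B:3]1OC(C)(C)C(C)(C)O1>>[Cu:5](<-[P:4](C)(c1ccccc1)C)[C@H:1]([CH2:2][B:3]1OC(C(O1)(C)C)(C)C)Cc1ccc(c(OC)c1)OC(=O)[C@H]1NCCC1`. Start at the far end, at the five-membered ring with one nitrogen. The ring carbon beside that nitrogen carries an ester, and the ester's single-bonded oxygen leads onto a benzene ring. A methoxy group sits next to that oxygen on the benzene ring, and across the ring from the oxygen a methylene group leads away to C1. C1 and C2 form a terminal double bond, with C2 as the end carbon, and both lean on Cu5 as one side-on hold. That brings us to the metal, where two other atoms sit. In the starting complex Cu5 bears dimethylphenylphosphine. B3 lies in a five-membered ring of two oxygens and two carbons, and those carbons hold four methyl groups between them.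

Where do the numbers come from? The origin of energies and coordinates is OrbMol v2 (a neural network potential). One correction belongs with that method. OrbMol v2 was fitted to ωB97M-V/def2-TZVPD; a small network trained at that level on similar steps corrected both geometries and energies.

Now read off which atoms move. By the drawing, C2-B3 forms, Cu5-B3 and Cu5-C2 break, and C1-C2 drops to a single bond. In the end form Cu5 holds C1 by a single bond, and the boron ring hangs from C2. In kind, the step is an insertion of an alkene into a copper-boron bond that leaves copper on the inner carbon.

The drawing leaves some questions open. Could the alkene add the other way round? The direction of addition was set by the drawing and not found by the calculation, and the direction with Cu5 on C2 is not told here. Which spin state does the complex take? The complex was taken as a singlet throughout.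

How does the shape travel across the three points? Read the metal first. In the reactant form Cu5-B3 is 2.04 Å, at the transition state 2.06 Å. Cu5-C2 passes from 2.08 Å in the reactant form to 2.00 Å in the transition structure and to 2.97 Å in the product form. Cu5-C1 moves from 2.16 Å in the reactant form to 2.02 Å at the saddle point and to 1.98 Å in the product form. Cu5-P4 measures 2.17 Å at the saddle, against 2.27 Å in the reactant form and 2.21 Å in the product form. Then turn to the alkene carbons. C1-C2 goes from 1.37 Å through 1.48 Å in the transition state to 1.56 Å. What about the new bond? In the product form C2-B3 comes to 1.55 Å. The saddle-point length of C2-B3 is left out, as the method fixes it less well.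

Last come the energies. Gas-phase electronic energy is meant, counted from the starting minimum. The path from there crosses a 13.8 kcal/mol barrier. A single starting conformer stands behind the barrier. And where does the path end? Counted from the start, the final form is 17.6 kcal/mol lower.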